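Look at the drawing, and start with what sits at the atoms that react: `[CH2:9]=[O+:2][O-:3].CC(C)[C:1](C)=[CH2:6]>>CC(C)[C@:1]1(C)[O:3][O:2][CH2:9][CH2:6]1`. The step drawn here, read from left to right, is a 1,3-dipolar cycloaddition of a carbonyl oxide to an alkene.

What does the alkene carry? Its internal carbon, C1, bears a methyl group and an isopropyl group, while its other end, C6, is an unsubstituted methylene. And the dipole? You have a methylene carbon, C9, at one end, a formal positive charge on the middle oxygen O2 and a formal negative charge on the terminal oxygen O3. Which bonds are new on the product side? Two bonds form: C9-C6 links the two methylene carbons, and O3-C1 links the terminal oxygen to the substituted alkene carbon. Which are gone? Nothing breaks outright: C9-O2 drops to a single bond, as does C6-C1. The formal charges on O2 and O3 are gone as well. What do you have on the right? One neutral molecule, a cyclic peroxide: a saturated ring of five atoms, three carbons and two adjacent oxygens. C1 is now a stereocentre, drawn with one configuration.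

Geometries, harmonic frequencies and energies are all computed at B3LYP-D3(BJ)/def2-SVP in the gas phase; a reaction energy here is the product side's energy less the reactant side's, taken between the separate, relaxed molecules of the two sides; the class is one in which two molecules become one; 298.15 K, every species an ideal gas at 1 atm. For this step the calculation gives a reaction energy of -70.2 kcal/mol in electronic energy and of -51.5 kcal/mol in free energy: its correction is +18.7 kcal/mol. Two molecules end as one, so free motion has turned into vibration: the entropy term alone comes to +14.9 kcal/mol; the remaining +3.8 kcal/mol of the correction comes from zero-point energy and thermal enthalpy. For the 22,021 computed steps of whatever class in which two molecules become one, the largest with 28 non-hydrogen atoms, +18.1 kcal/mol is the median correction, and from +16.1 kcal/mol to +19.7 kcal/mol lie four in five; where no class is known, add 18.1 kcal/mol to the electronic reaction energy and keep a margin of 2.0 kcal/mol. That count is mostly of cycloadditions, though, and a whole class of any kind can lie outside its margin, often at about 15 kcal/mol. Within the class, over 241 counted steps, the correction has its median at +17.9 kcal/mol; +17.2 kcal/mol to +18.6 kcal/mol holds four of five; this step's own correction lies over that range. For a further step of the class: add 17.9 kcal/mol to its electronic reaction energy to obtain the one in free energy; margin 0.7 kcal/mol, that range's farthest reach from its median; it is the correction's spread that the margin measures: how accurate the reaction energy is at this level is another matter. For this step the coarser estimate is -52.1 kcal/mol, the computed value -51.5 kcal/mol: 0.6 kcal/mol away, inside the coarser rule's margin of 2.0 kcal/mol. By the class's median, -70.2 kcal/mol plus 17.9 kcal/mol, the estimate for this step is -52.3 kcal/mol: a gap of 0.8 kcal/mol to the computed -51.5 kcal/mol, outside the class's margin of 0.7 kcal/mol; the nearer estimate is the coarser one.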